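Notes on this one, reaction as drawn: `C/[N:4]=[N+:7](\C)[N-:1]c1cc(F)cc(F)c1.C[C:6]#[CH:8]>>C[N:4]1[N:7](C)[N:1](c2cc(F)cc(F)c2)[CH:8]=[C:6]1C`.

Bonds to make and bonds to lose: N4-C6 forms between one end nitrogen and the inner carbon of the triple bond, and N1-C8 forms between the other end nitrogen and the terminal carbon. N4-N7 drops to a single bond, and C6-C8 drops to a double bond.

Now the two molecules. The nitrogen partner is an open chain of three nitrogens, N4, N7 and N1 in that sequence, with formal charges on it. N4 is the doubly bonded end and carries a methyl group. N7, the middle atom, carries the formal positive charge and a second methyl group. N1 carries the formal negative charge and an aryl group, a phenyl ring with fluorine at both meta positions and hydrogen at both ortho positions. The other molecule is propyne, three carbons in a row. Its terminal carbon C8 has one hydrogen, and its inner carbon C6 has the methyl group.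

The product is a neutral five-membered ring of three nitrogens and two carbons, in which each nitrogen has three single bonds.

This reaction's class has a card (a summary in numbers, counted over reactions of one class), which rests on 46 reactions of our own computing; each is, as drawn, a 1,3-dipolar cycloaddition of an azimine to an alkyne; these reactions all pair an azimine that bears methyl groups on its middle nitrogen and one end nitrogen and a group on the other, with a terminal alkyne; the card takes, of each reaction, the path that bonds the substituted carbon of the alkyne to the methyl-bearing end nitrogen of the dipole; they have 15 to 19 non-hydrogen atoms in all. A barrier counts from the separated molecules; all energies are electronic, at ωB97M-V/def2-TZVP//B3LYP-D3(BJ)/def2-SVP in the gas phase. The card's median barrier is 13.3 kcal/mol, and eight of ten of its barriers lie between 10.8 kcal/mol and 17.9 kcal/mol. On its own members, one left out at a time, the card's estimate errs by 2.4 kcal/mol on the mean and stays within two kcal/mol for 48% of them. The estimate for this reaction is 13.3 kcal/mol: the median of the members beside it. Computed, this reaction's barrier comes to 15.3 kcal/mol. Of the card's barriers eight in ten fill a range, and this one lies inside it. Estimate and calculation lie 2.0 kcal/mol apart, the estimate too low; on the mean the card errs by 2.4 kcal/mol, so this miss is about as large. At the saddle point, N4-C6 measures 2.08 Å to 2.27 Å in eight of ten of the card's reactions, 2.13 Å by the card's estimate and 2.21 Å in the calculation; N1-C8 measures 2.05 Å to 2.25 Å in eight of ten of the card's reactions, 2.16 Å by the card's estimate and 2.12 Å in the calculation. The estimate has the two forming bonds equally long to within 0.03 Å; in the calculation N4-C6 is the longer.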